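Bonds to make and break in `Cc1ccc(/[C:2](=[CH:5]/[CH:6]=[CH2:9])[CH:4]=[CH2:8])cc1>>Cc1ccc([C:2]2=[CH:4][CH2:8][CH2:9][CH:6]=[CH:5]2)cc1`: C9-C8 forms, and that is the one new bond. Nothing breaks outright. C9-C6 drops to a single bond, C5-C2 drops to a single bond, C4-C8 drops to a single bond; C6-C5 rises to a double bond, C2-C4 rises to a double bond.

Walk along the reactant to see where that comes from. C8 is a methylene end, double-bonded to C4. C4 is joined by a single bond to C2. C2 carries the para-tolyl group and is double-bonded to C5. C5 is joined by a single bond to C6, and C6 is double-bonded to C9, the other methylene end. So the reactant is an open chain of six carbons, three double bonds alternating with two single bonds, and its two ends are C8 and C9. The drawn configuration at the double bond between C2 and C5 has C6 trans to the para-tolyl group, so C6 and C4 are cis across it, and both arms of the chain stand on the same side of that bond.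

Joining the two ends gives a six-membered ring of C2, C4, C8, C9, C6 and C5. Read around the product: C2 double to C4, C4 single to C8, C8 single to C9, C9 single to C6, C6 double to C5, C5 single back to C2. Three double bonds go in; two double bonds and one new single bond come out. No hydrogen moves: C8 and C9 each still carry two, and C4, C5 and C6 each still carry one. The para-tolyl group stays on C2, and its own bonds are unchanged as drawn. How high is the barrier to this closure?

Each number in a solvent rests on single points at the gas-phase geometries, in electronic energy at B3LYP-D3(BJ)/def2-SVP, and is set against the gas phase; the barrier is counted from the minimum at the reactant end of the path; up to 0.5 kcal/mol counts as about the same. The calculation finds a barrier of 19.6 kcal/mol in the gas phase. The conductor-like model lowers the barrier by 0.4 kcal/mol in acetonitrile and lowers it by 0.2 kcal/mol in toluene: both count as about the same as in the gas phase. SMD lowers the barrier by 0.9 kcal/mol in acetonitrile and lowers it by 0.6 kcal/mol in toluene. For each solvent the two continuum models, the conductor-like one and SMD, give barriers within 0.5 kcal/mol of each other. The charges are IAO charges. The labelled atoms are the six carbons of the open chain as drawn, with C2 as the one bearing the para-tolyl group, and at them C9-C8 forms, C6-C5 rises to a double bond, C2-C4 rises to a double bond, C9-C6 drops to a single bond, C5-C2 drops to a single bond and C4-C8 drops to a single bond. At the transition state the labelled atoms bear about as much charge, signs aside, as at the reactant end of the path. In every 100 steps computed alike whose labelled atoms bear about as much charge, signs aside, at the transition state, acetonitrile in the conductor-like model lowers the barrier in 48, raises it in 17 and leaves it about the same in 35: this step belongs to the 35 with about the same barrier; in SMD acetonitrile lowers this step's barrier.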